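`COC(=O)C[NH2+:9][BH3-:5].C[N:4]=[CH2:2]`

You have to make H9-N4 and H5-C2 and break H9-N9 and B5-H5 in this reaction: `COC(=O)C[NH2+:9][BH3-:5].C[N:4]=[CH2:2]>>COC(=O)C[NH:9][BH2:5].C[NH:4][CH3:2]`. As drawn, from left to right, this step is a transfer of two hydrogens from an amine borane to an imine. What is the amine borane? It is `[BH3-:5][NH2+:9]CC(=O)OC`: N9 carries two hydrogens, H9 among them, along with the boron B5 and a methylene bearing a methyl ester group, and B5 carries three hydrogens, H5 among them. As drawn, N9 has a positive formal charge and B5 a negative one. What is the imine? It is `[CH2:2]=[N:4]C`, with a methyl group on N4 and a methylene end at C2, the two atoms joined by a double bond. H9 passes from N9 to N4, and H5 passes from B5 to C2. C2-N4 drops to a single bond. Where does that leave you? On the right you find `C[NH:4][CH3:2]`, dimethylamine, in which N4 carries the former H9 and C2 is a methyl carbon bearing the former H5. Beside it stands `[BH2:5][NH:9]CC(=O)OC`, in which N9 carries one hydrogen and B5 two, and neither atom has a formal charge. Every structure stays as optimised in the gas phase; a solvent model changes the energy alone; the barriers told here are electronic energies, all at B3LYP-D3(BJ)/def2-SVP; every barrier is taken from the separated molecules. This step has a barrier of 5.2 kcal/mol in the gas phase and one of 13.0 kcal/mol in a conductor-like polarizable continuum model of acetonitrile, and the shift is +7.8 kcal/mol. Looking at all 117 counted steps of this class, eight of ten shifts lie from +6.9 kcal/mol to +11.1 kcal/mol, around a median of +9.4 kcal/mol; this step belongs to those counted and lies within that span. If a further step of this class is in question, add 9.4 kcal/mol to the value in the gas phase, and the result estimates that step's barrier in the conductor-like model of acetonitrile, the margin being 2.5 kcal/mol, the farthest that the span runs from its median; such a margin leaves the continuum model's own error aside. For the step at hand, 5.2 kcal/mol plus 9.4 kcal/mol gives 14.6 kcal/mol; the calculation in the conductor-like model of acetonitrile gives 13.0 kcal/mol; the gap, 1.6 kcal/mol, lies inside the margin; the barrier in the gas phase, left as it is, lies 7.8 kcal/mol from the value computed in the conductor-like model of acetonitrile. With the geometries unchanged, a better level, ωB97M-V/def2-TZVP, gives this step a gas-phase barrier of 13.5 kcal/mol.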